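I start with what is drawn. The larger partner is `[H]/[N:6]=[C:9](\N)[C:4]1(N)O[CH:3]1C`, the smaller one is `[H][H]`. A three-membered ring holds an oxygen, C3 and C4. C3 carries a methyl group and one hydrogen. C4 carries an amino group and is joined to C9. C9 carries an amino group of its own and is doubly bonded to N6, which bears one hydrogen.

Now the product, `C[CH2:3]O[C:4](N)=[C:9](N)[NH2:6]`. I compare it with the start, bond by bond. C3-Ha forms. N6-Hb forms. Hb-Ha breaks. C3-C4 breaks, so the small ring opens and the oxygen stays as the link between C3 and C4. C9-N6 drops to a single bond. C4-C9 rises to a double bond. I count the reacting atoms: Ha, Hb, N6, C9, C4, C3. At the transition state they form a ring of six atoms.

What would one expect from the structures alone? The forecaster reasoned that the ring oxygen could support positive character at C3 as the ring bond loosens, so that C3 would take Ha as a hydride. It thought that N6 would take Hb as a proton. The forecaster judged that splitting the hydrogen molecule between two distant atoms should be costly, and it expected the opening of the small ring and the new conjugation to bring that cost down. On the sequence, the forecaster expected Ha to arrive at C3 and the carbon-carbon bond to give way only afterwards. It pictured a saddle point that should sit near the middle of the hydrogen transfer. The ring opening would then finish afterwards, so the forecaster expected two stages through one saddle.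

I need conventions next. For the energies: unless something else is named, an energy here is an electronic energy at B3LYP-D3(BJ)/def2-SVP in the gas phase, and a barrier is counted from the complex of the two partners. For the bonds: bond orders are Wiberg bond orders in the IAO basis and charges are IAO charges.

I walk the path from the reactant end. I look at the ring bond and at the hydrogen molecule side by side. In the calculation, at 25% of the stretch of the path in which the bonds change the electronic energy at B3LYP-D3(BJ)/def2-SVP in the gas phase is 38.8 kcal/mol above the complex of the two partners, with C3-Ha at 2.31 Å (bond order 0.02), N6-Hb at 1.92 Å (0.06), Hb-Ha at 0.76 Å (0.93), C3-C4 at 1.83 Å (0.70).

Where is the top? The transition state comes at 69% of the stretch of the path in which the bonds change. There the climb comes out as a 60.6 kcal/mol barrier in electronic energy above the complex of the two partners at B3LYP-D3(BJ)/def2-SVP in the gas phase. On the same geometry the second method gives a 70.4 kcal/mol barrier in electronic energy above the complex of the two partners at ωB97M-V/def2-TZVP//B3LYP-D3(BJ)/def2-SVP in the gas phase. On the height: the blind forecast of 45.0 kcal/mol for the barrier in electronic energy above the complex of the two partners at B3LYP-D3(BJ)/def2-SVP in the gas phase was 15.6 kcal/mol too low. As for the place of the saddle point, the blind forecast that the transition state would be central holds: judged by how far the bond changes have come, the transition state is central.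

Which bond goes when? I take the two bonds at Ha. Along the path Hb-Ha and C3-Ha change together. Then the ring bond against the new bond at C3. The blind forecast that C3-Ha would change before C3-C4 along the path does not hold: along the path C3-Ha lags behind C3-C4. The same question for the nitrogen end: along the path N6-Hb lags behind C3-C4.

How many stages does that make? Regarding the shape of the path, the blind forecast that the path would run in two stages does not hold: the path has a single stage.

I finish at the product end. What to look at there is the two new bonds to hydrogen and what is left of the two old bonds. Computed, at 99% of the stretch of the path in which the bonds change the electronic energy at B3LYP-D3(BJ)/def2-SVP in the gas phase is 14.6 kcal/mol above the complex of the two partners, with C3-Ha at 1.26 Å (bond order 0.88), N6-Hb at 1.06 Å (0.86), Hb-Ha at 1.46 Å (0.04), C3-C4 at 2.08 Å (0.04).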